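`[O:6]=[C:8]([N:2]1[CH2:1]CC[C@H:4]1c1ncc(-c2ccccc2)[nH:5]1)[C:3]1=Cc2cccc(OC)c2O[CH2:7]1`

Start with the rings. A benzene ring is fused to a six-membered ring holding one oxygen, and a methoxy group sits on the benzene carbon next to the one bearing that oxygen. A five-membered saturated ring holds N2, and its carbon C4 bears an imidazole, which in turn carries a phenyl ring. A single carbonyl joins the two halves. Here is the molecule: `[O:6]=[C:8]([N:2]1[CH2:1]CC[C@H:4]1c1ncc(-c2ccccc2)[nH:5]1)[C:3]1=Cc2cccc(OC)c2O[CH2:7]1`.

Both geometries and energies are those of a neural network potential, OrbMol v2. Which bond turns? Take C8: it holds O6, C3 of the oxygen ring, and N2. What happens here is a turn about the carbon-nitrogen bond in a tertiary amide. On N2 sit C1, a ring methylene, and C4, the ring carbon with the imidazole, and that imidazole carries H5 on one of its nitrogens.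

The drawing leaves four questions open for you. Which of C1 and C4 faces O6? Does N2 keep its three neighbours in one plane as the bond turns? Does H5 keep its contact with O6? Does the oxygen ring stay still?

Take them in turn. C4 and C1 trade places: C4 is on the side of O6 in the starting form, C1 in the final form. The torsion angle O6-C8-N2-C1 reads 65° at the top of the barrier, against about 170° in the starting form and about 5° in the final form. The torsion angle O6-C8-N2-C4 moves from about 5° through -54° at the top of the barrier to about -135°. At the top of the barrier C4 and C1 straddle the carbonyl plane and lean toward O6.

Now look at N2 and its bond to C8. The angle sum at N2 is 359° in the starting form, about 330° at the top of the barrier and 349° in the final form. C8-N2 goes from 1.35 Å in the starting form to 1.43 Å at the top of the barrier and to 1.37 Å in the final form. C8-O6 is 1.24 Å in the starting form, 1.22 Å at the top of the barrier and 1.22 Å in the final form.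

And H5? The contact H5···O6 is 2.1 Å in the starting form, 2.6 Å at the top of the barrier and 4.4 Å in the final form.

What about the oxygen ring? A turn about C3-C8 comes with the motion. The departure from flat about C3-C8 moves from about 40° in the starting form to about 5° at the top of the barrier and to about 45° in the final form. C8-C3 is 1.49 Å in the starting form, 1.47 Å at the top of the barrier and 1.49 Å in the final form.

What does all this cost you? Counting starts at the first minimum, with gas-phase electronic energy, save where noted. Between the two forms the path crosses a saddle point 14.3 kcal/mol above the start in electronic energy. The path was followed from one starting conformer. With thermal terms added, that crossing carries 14.0 kcal/mol as the free energy of activation at 298 K and one atmosphere (Grimme's treatment of low modes). The end lies 6.9 kcal/mol above the start in electronic energy. OrbMol v2 imitates ωB97M-V/def2-TZVPD. In free energy at 298 K the end lies at 7.0 kcal/mol against the start. From the far side the molecule faces 7.4 kcal/mol in electronic energy for the reverse step.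

Look once again at N2, with its three carbons C1, C4 and C8. Only one of the two ways over the top was followed.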